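What stays the same on both sides of the step is the whole bonding pattern: every atom keeps its partners, and the start and the end are drawn alike. Here is compound P, `O=C1N([C@@H](C)C2CC2)Cc2c1c(C)cc(c2)-c1ccc2n[c:5]([NH:1][C:3](=[O:2])C)cn2n1`, and here is compound Q, `c1c(oc(c1)Oc1c(O)cc(cc1)Cl)[C:6](=[O:9])[NH:7][c:8]1noc(c1)C`. Each shows a turn around the bond from carbon to nitrogen in an N-aryl amide. At the moving part both drawings carry the same set: a carbonyl carbon with its oxygen, then a nitrogen holding a hydrogen and a ring carbon, and that ring carbon has a ring nitrogen beside it. Behind both energies and geometries stands OrbMol v2, a neural network potential. The differences start at the ends of that set. C3 holds a methyl group, whereas C6 holds a furan ring, linked through an ether oxygen to a benzene ring bearing a chlorine and a hydroxyl group. C5 sits in the imidazole ring of a fused bicycle, whereas C8 sits in an isoxazole ring with a methyl group on the far side. Further out, compound P also has a methylated benzene ring fused to a lactam, whose nitrogen holds a cyclopropylethyl group.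

Compound P first, watching the pair on N1 as the acetyl end swings. Before the turn C5 of compound P stands on the side of O2, and after the turn H1 does. C3-N1 of compound P reads 1.45 Å at the saddle point, against 1.37 Å before the turn and 1.38 Å after the turn. Gas-phase electronic energy is meant, measured from the first minimum. The path crosses a saddle point 18.6 kcal/mol above the start for compound P. One starting conformer of each molecule was followed. Counted from the start, the final form of compound P is 3.9 kcal/mol higher. The potential mimics ωB97M-V with def2-TZVPD.

Now compound Q, with the furan end swinging instead. C8 and H7 of compound Q trade places: C8 is on the side of O9 before the turn, H7 after the turn. C8-N7 of compound Q turns as well on the way. C6-N7 of compound Q reads 1.45 Å in the transition structure, against 1.38 Å before the turn and 1.40 Å after the turn. This path carries a barrier of 13.3 kcal/mol for compound Q. Each molecule has one computed saddle point here, and more may exist. The second minimum of compound Q sits 6.3 kcal/mol above the first.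

Compound Q passes over a barrier 5.3 kcal/mol lower than that of compound P. Set the drawings side by side again: methyl against furan on the carbonyl carbon, fused bicycle against isoxazole on the nitrogen. These molecules differ in more than the groups next to the axis.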